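`Br[C:1]#[N+:6][O-:7].C[C:4](C)=[N:8]CC#N>>C[C:4]1(C)[O:7][N:6]=[C:1](Br)[N:8]1CC#N`

`C=C[C:1]#[N+:6][O-:7].C[C:4](C)=[N:8]CC#N>>C=C[C:1]1=[N:6][O:7][C:4](C)(C)[N:8]1CC#N`

The two reactions drawn here belong to one class: read from left to right, each is a 1,3-dipolar cycloaddition of a nitrile oxide to an imine.

The bromo member and the vinyl member share one imine: C4 carries two methyl groups and a double bond to N8, and N8 carries a cyanomethyl group, a methylene bearing a cyano group. The other partner in each reaction is a nitrile oxide, a linear chain in which C1 is triply bonded to N6 and N6 is bonded to O7; N6 bears a formal positive charge and O7 a formal negative charge. In both reactions two bonds form, C1-N8 and O7-C4. C1-N6 drops to a double bond, and N8-C4 drops to a single bond. The one group that is changed stands directly on C1, an atom that gains a bond: a bromine atom in the bromo member, and in the vinyl member a vinyl group joined through its inner carbon. Each product is a five-membered ring. Read round it, O7 is bonded to N6, N6 to C1, C1 to N8, N8 to C4 and C4 back to O7. The ring keeps a double bond between N6 and C1, and the changed group remains on C1.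

The zero of both barriers is the separated molecules; the geometries come from B3LYP-D3(BJ)/def2-SVP for both levels; a gap is called only where it is larger than 1.0 kcal/mol; the barriers are told in electronic energy, in the gas phase.

At B3LYP-D3(BJ)/def2-SVP, the bromo member has a barrier of 3.8 kcal/mol and the vinyl member one of 4.2 kcal/mol: the two lie 0.4 kcal/mol apart, too close to call.

At B3LYP-D3(BJ)/def2-TZVP one finds a barrier of 7.0 kcal/mol for the bromo member and of 8.5 kcal/mol for the vinyl member; between the two lies a gap of 1.5 kcal/mol, the bromo member being the lower.

From B3LYP-D3(BJ)/def2-SVP to B3LYP-D3(BJ)/def2-TZVP the bromo member's barrier moves by +3.2 kcal/mol and the vinyl member's by +4.3 kcal/mol: the gap (the vinyl member's barrier less the bromo member's) goes from +0.4 kcal/mol to +1.5 kcal/mol and so moves by 1.1 kcal/mol.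

Taking the counted pairs of the class together, 70 pairs of 61 reactions, a single barrier moves by a median of 3.1 kcal/mol, the gap of a pair by a median of 0.6 kcal/mol, signs left aside; eight of ten gaps keep within 1.1 kcal/mol; the order that is called at B3LYP-D3(BJ)/def2-SVP, in 59 pairs, stands at B3LYP-D3(BJ)/def2-TZVP in 51, is turned round in none and is too close to call in 8; the count holds this pair too.

Turning to a further pair of the class, what the gap is at B3LYP-D3(BJ)/def2-SVP serves as the estimate at B3LYP-D3(BJ)/def2-TZVP, and 1.1 kcal/mol is what eight of ten keep within; a barrier by itself moves by 3.1 kcal/mol in the median, at least twice as far as a gap (0.6 kcal/mol); what is counted is how the change of level carries through a pair, not the error of either level.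

This pair's own move of the gap, 1.1 kcal/mol, lies within the 1.1 kcal/mol of eight in ten; too close to call at B3LYP-D3(BJ)/def2-SVP, the pair's order is called at B3LYP-D3(BJ)/def2-TZVP: the bromo member has the lower barrier.

How often such an estimate holds was counted on some computed cases of the class; for further cases it may hold less often.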